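The bonds to be made run from the two ends of `Br[C:5]#[N+:2][O-:1]`, C5 and O1, to the two carbons of the double bond in `C[C:8](C)=[CH:7]c1ccncc1`, C7 and C8. Of the three atoms in the linear unit, C5 carries the bromine and is triply bonded to N2, and N2, with a formal positive charge, stands between C5 and the formally negative O1. In the other molecule, C7 carries a hydrogen and the pyridine ring, and C8 carries two methyl groups. Two bonds form and none is broken outright as drawn. C7-C8 drops to a single bond. C5-N2 goes from a triple to a double bond. The ring that results has five members: O1, N2, C5, C7 and C8.

What is open is which end goes to which carbon, and two pairings exist. On the methyl-bearing carbon at carbon path, C5-C8 forms and O1-C7 forms, as drawn in `Br[C:5]#[N+:2][O-:1].C[C:8](C)=[CH:7]c1ccncc1>>C[C:8]1(C)[C:5](Br)=[N:2][O:1][C@H:7]1c1ccncc1`, and the product is `C[C:8]1(C)[C:5](Br)=[N:2][O:1][C@H:7]1c1ccncc1`. Here the ring carbon with the two methyl groups is bound to C5, and the ring carbon with the pyridine ring is bound to O1. On the methyl-bearing carbon at oxygen path, C5-C7 forms and O1-C8 forms, as drawn in `Br[C:5]#[N+:2][O-:1].C[C:8](C)=[CH:7]c1ccncc1>>C[C:8]1(C)[O:1][N:2]=[C:5](Br)[C@@H:7]1c1ccncc1`, and the product is `C[C:8]1(C)[O:1][N:2]=[C:5](Br)[C@@H:7]1c1ccncc1`. Read around the ring, the atoms come as O1, N2, C5, C8, C7 on the one path and O1, N2, C5, C7, C8 on the other. In both products N2 stays bonded to O1 and to C5, and the bromine stays on C5: the fork concerns C7 and C8 alone.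

Three questions stand open. How long are the forming bonds at each saddle point? How high is each barrier? Which atoms differ in charge between the two transition states?

At both saddle points the reacting atoms form a ring of five atoms. For what comes next, charges are IAO charges and bond orders are Wiberg bond orders in the IAO basis, at B3LYP-D3(BJ)/def2-SVP. The methyl-bearing carbon at carbon path comes to its saddle point with 2.27 Å for C5-C8 and 2.42 Å for O1-C7 at the transition state of the methyl-bearing carbon at carbon path. The optimised structure on the other path has 2.27 Å for C5-C7 and 2.41 Å for O1-C8 at the transition state of the methyl-bearing carbon at oxygen path. As for the position along the path, the transition state is early in both paths.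

Now the heights. Unless the sentence names something else, read every energy as electronic energy at ωB97M-V/def2-TZVP on geometries from B3LYP-D3(BJ)/def2-SVP in the gas phase and every barrier as measured from the separated molecules. In the calculation, from the methyl-bearing carbon at oxygen path to the methyl-bearing carbon at carbon path the barrier in electronic energy above the separated molecules at ωB97M-V/def2-TZVP//B3LYP-D3(BJ)/def2-SVP in the gas phase goes up by 3.4 kcal/mol, from 9.4 kcal/mol to 12.8 kcal/mol. On that count, the methyl-bearing carbon at oxygen path is favoured over the methyl-bearing carbon at carbon path, of the paths computed. For the same two saddle points, the barrier in electronic energy above the separated molecules at B3LYP-D3(BJ)/def2-SVP in the gas phase on the methyl-bearing carbon at oxygen path, 4.5 kcal/mol, is lower than that on the methyl-bearing carbon at carbon path, 7.0 kcal/mol. Turning from the saddle points to the two products, the reaction energy in electronic energy between the separate, relaxed molecules of the two sides at ωB97M-V/def2-TZVP//B3LYP-D3(BJ)/def2-SVP in the gas phase on the methyl-bearing carbon at carbon path, -57.5 kcal/mol, is higher than that on the methyl-bearing carbon at oxygen path, -59.7 kcal/mol.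

What separates the two transition states in charge? At the alkene carbons, the methyl-bearing carbon at oxygen path has -0.17 e on C7 at the transition state of the methyl-bearing carbon at oxygen path and 0.09 e on C8. The methyl-bearing carbon at carbon path has -0.12 e on C7 at the transition state of the methyl-bearing carbon at carbon path and 0.04 e on C8. At the carbon end of the linear unit, the charge on C5 at the transition state of the methyl-bearing carbon at oxygen path, -0.12 e, is more positive than that at the transition state of the methyl-bearing carbon at carbon path, -0.15 e. At its oxygen end, the charge on O1 at the transition state of the methyl-bearing carbon at oxygen path, -0.33 e, is more negative than that at the transition state of the methyl-bearing carbon at carbon path, -0.29 e. Does the barrier go along with the charge on O1 at the transition state? In this pair the lower barrier in electronic energy above the separated molecules at ωB97M-V/def2-TZVP//B3LYP-D3(BJ)/def2-SVP in the gas phase goes with the more negative charge on O1 at the transition state.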